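A careful reader asks first what the drawing can settle. The 2-pyridyl member reacts as `C[N:5]([CH2:2][CH:7]=[CH2:6])[C:1](c1ccccn1)=[CH2:9]>>C/[N:5]=[C:1](\c1ccccn1)[CH2:9][CH2:6][CH:7]=[CH2:2]`, and the 4-hydroxyphenyl member starts from `[CH2:6]=[CH:7][CH2:2][N:5](C)[C:1](=[CH2:9])c1ccc(O)cc1`. The two differ in one group, the ring on C1. The rest is shared: N5 carries a methyl group and the allyl chain C2, C7, C6, and C1 carries the methylene end C9 through a double bond. In both members C9-C6 forms and N5-C2 breaks. C1-N5 rises to a double bond and C9-C1 drops to a single bond, while C2-C7 rises to a double bond and C7-C6 drops to a single bond. The varied ring thus sits on an atom that neither gains nor loses a neighbour, next to C9, which gains a bond, and next to N5, which loses one. In the 2-pyridyl group a ring nitrogen stands beside the ring carbon bonded to C1; in the 4-hydroxyphenyl group the hydroxyl stands para to that carbon.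

What could such a ring do from that position? The drawing gives no energy, only places to ask about. The forecaster pictured positive charge developing at N5 and C1 at the transition state. It reasoned that a group on C1 that donates electron density would support this charge and make C9 more nucleophilic. The forecaster judged the para hydroxyl of the 4-hydroxyphenyl group to be such a donor. The forecaster expected the 2-pyridyl group to do the opposite. Its ring nitrogen should withdraw electron density and lower the nucleophilicity of C9. The pyridyl ring should also stabilize the reactant by conjugation and add to the barrier. The forecaster expected the 4-hydroxyphenyl member to have the lower barrier and guessed a size for the gap.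

Energies are given in electronic energy at ωB97M-V/def2-TZVP//B3LYP-D3(BJ)/def2-SVP in the gas phase, unless something else is named, and a barrier is counted from the reactant at its lowest located minimum. On the order of the two members, the blind forecast that the 4-hydroxyphenyl member would have the lower barrier does not hold: the barrier in electronic energy above the reactant at its lowest located minimum at ωB97M-V/def2-TZVP//B3LYP-D3(BJ)/def2-SVP in the gas phase for the 4-hydroxyphenyl member, 41.4 kcal/mol, is higher than that for the 2-pyridyl member, 38.5 kcal/mol. Set side by side, the barrier in electronic energy above the reactant at its lowest located minimum at ωB97M-V/def2-TZVP//B3LYP-D3(BJ)/def2-SVP in the gas phase of the 4-hydroxyphenyl member lies 2.9 kcal/mol above that of the 2-pyridyl member. The blind forecast of 1.5 kcal/mol for the gap by which the 4-hydroxyphenyl member would lie below the other, both barriers taken in electronic energy above the reactant at its lowest located minimum at ωB97M-V/def2-TZVP//B3LYP-D3(BJ)/def2-SVP in the gas phase, came out 4.4 kcal/mol too large.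

Those are the heights. Now the bonds: by bond order is meant the Wiberg bond order in the IAO basis, at B3LYP-D3(BJ)/def2-SVP. C1 is bonded to both C9 and N5. Does the change of ring shift the balance between C9-C6 and N5-C2 in either member? N5-C2 and C9-C6 are about equally far along at the transition state of the 2-pyridyl member, and at the transition state of the 4-hydroxyphenyl member, N5-C2 and C9-C6 are about equally far along. Where does each transition state stand on the path? The transition state is central in both members. What of the shares of change in each bond, and the synchronicity? The two members are about the same in the mean share of their change in bond order that the two forming and breaking bonds have made, the share of its change in bond order that C9-C6 has made, the share of its change in bond order that N5-C2 has made and the synchronicity, all at the transition state. Where does the step end for each member? The reaction energy in electronic energy between the separate, relaxed molecules of the two sides at ωB97M-V/def2-TZVP//B3LYP-D3(BJ)/def2-SVP in the gas phase for the 2-pyridyl member, -6.6 kcal/mol, and that for the 4-hydroxyphenyl member, -7.1 kcal/mol, are about the same.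

One check remains: how far does the gap hang on the method? The barrier in electronic energy above the reactant at its lowest located minimum at B3LYP-D3(BJ)/def2-SVP in the gas phase for the 2-pyridyl member, 34.1 kcal/mol, is lower than that for the 4-hydroxyphenyl member, 37.2 kcal/mol.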